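Let us begin with what we can read straight off the board. On one side we have `CC/[CH:3]=[N+:8](/C)[O-:4]`: C3 carries an ethyl group and one hydrogen and is double-bonded to N8, N8 carries a methyl group and the formal positive charge, and O4 on N8 has the formal negative charge. Its partner is `N#C/[CH:1]=[CH:2]\C#N`: C1 and C2 are joined by a double bond, each carries one cyano group, and the two cyano groups are drawn cis.

Now we join the two molecules. Two bonds form, C3-C1 and O4-C2. C3-N8 drops to a single bond, and C1-C2 drops to a single bond. The product holds a five-membered ring of C3, C1, C2, O4 and N8.

Where is the fork, then? Both paths make these same bonds, and they go by two names. The exo path is `CC/[CH:3]=[N+:8](/C)[O-:4].N#C/[CH:1]=[CH:2]\C#N>>CC[C@@H:3]1[N:8](C)[O:4][C@H:2](C#N)[C@@H:1]1C#N`, and the endo path is `CC/[CH:3]=[N+:8](/C)[O-:4].N#C/[CH:1]=[CH:2]\C#N>>CC[C@H:3]1[N:8](C)[O:4][C@H:2](C#N)[C@@H:1]1C#N`. We write the exo product as `CC[C@H:3]1[C@@H:1](C#N)[C@@H:2](C#N)[O:4][N:8]1C` and the endo product as `CC[C@@H:3]1[C@@H:1](C#N)[C@@H:2](C#N)[O:4][N:8]1C`, and comparing the drawings we see that they differ in the configuration at C3. How high is the barrier on each path?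

Here we can ask what one would expect from the structures alone. The forecaster reasoned that any extra overlap between the cyano groups and the nitrogen-oxygen part of the dipole on the endo path would be weak. It judged that the endo approach would push both cyano groups toward the methyl group on N8. It reasoned, mistakenly, that the cyano group on C1 would end up cis to the ethyl group on C3 on that path; the two are trans in the endo product and cis in the exo product. On that premise, the forecaster expected that these two contacts would outweigh the weak overlap, and that the exo path would have the lower barrier. It guessed a definite size for the gap between the two barriers.

Before we put any energy on the board, we fix what the energies mean: energies are given in electronic energy at ωB97M-V/def2-TZVP//B3LYP-D3(BJ)/def2-SVP in the gas phase and a barrier is counted from the separated molecules, unless something else is named. Now the two barriers: the blind forecast that the exo path would have the lower barrier does not hold: the barrier in electronic energy above the separated molecules at ωB97M-V/def2-TZVP//B3LYP-D3(BJ)/def2-SVP in the gas phase on the exo path, 7.7 kcal/mol, is higher than that on the endo path, 5.8 kcal/mol. The blind forecast of 1.5 kcal/mol for the gap by which the exo path would lie below the other, both barriers taken in electronic energy above the separated molecules at ωB97M-V/def2-TZVP//B3LYP-D3(BJ)/def2-SVP in the gas phase, came out 3.4 kcal/mol too large.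

On the board, then, the endo path is favoured over the exo path, of the paths computed; the barrier in electronic energy above the separated molecules at ωB97M-V/def2-TZVP//B3LYP-D3(BJ)/def2-SVP in the gas phase of the exo path lies 1.9 kcal/mol above that of the endo path.

Where do the two transition states stand along their paths? We look at the bonds and the atoms next, and one convention goes with them: charges are IAO charges and bond orders are Wiberg bond orders in the IAO basis, at B3LYP-D3(BJ)/def2-SVP. As for position on the path, the transition state is central in both paths. We then ask how far C3-C1 and O4-C2 have come on each path, and what charges C3, O4, C1 and C2 carry. Comparing exo with endo at that point, the two paths are about the same in the share of its change in bond order that C3-C1 has made, the share of its change in bond order that O4-C2 has made, the charge on C3, the charge on O4, the charge on C1 and the charge on C2, all at the transition state.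

Next we look past the saddle points to the products: the reaction energy in electronic energy between the separate, relaxed molecules of the two sides at ωB97M-V/def2-TZVP//B3LYP-D3(BJ)/def2-SVP in the gas phase on the endo path, -29.3 kcal/mol, and that on the exo path, -28.7 kcal/mol, are about the same. We finish with the barriers at the level that produced the geometries, and there the barrier in electronic energy above the separated molecules at B3LYP-D3(BJ)/def2-SVP in the gas phase on the endo path, 1.4 kcal/mol, is lower than that on the exo path, 3.5 kcal/mol.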